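`O=[C:5]=[CH:8]F.C[CH:4]=[O:1]`

What do I see? Fluorine sits on C8, the end carbon of the ketene, and C5 next to it bears the carbonyl oxygen. A methyl group sits on C4, the aldehyde carbon, which is double bonded to O1. I write the step down: `O=[C:5]=[CH:8]F.C[CH:4]=[O:1]>>C[C@@H:4]1[C@@H:8](F)[C:5](=O)[O:1]1`. C8-C4 forms and C5-O1 forms. C8-C5 drops to a single bond, and C4-O1 drops to a single bond.

The step drawn here, read from left to right, is a [2+2] cycloaddition of a ketene with a carbonyl compound to a beta-lactone.

The forecaster expected attack of O1 on C5 to lead, with the carbon-carbon bond closing late. It reasoned that the fluorine on C8 would sharpen the electrophilicity of C5 and lower the barrier somewhat. It judged that the effects of the methyl on C4 would roughly cancel. The forecaster reasoned that no catalyst and no solvent would stabilise the zwitterionic character, and that this should keep the barrier up. For the energy of the step, the forecaster argued that two pi bonds would be exchanged for two sigma bonds. It expected the four-membered ring to eat into that gain. It also expected the change from a high-energy cumulene to an ester carbonyl to be rewarding.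

Now I want numbers. One convention comes first: energies are given in electronic energy at ωB97M-V/def2-TZVP//B3LYP-D3(BJ)/def2-SVP in the gas phase, unless something else is named, and a barrier is counted from the separated molecules. I start from a barrier in electronic energy above the separated molecules at ωB97M-V/def2-TZVP//B3LYP-D3(BJ)/def2-SVP in the gas phase that comes to 11.7 kcal/mol. The blind forecast of 32.0 kcal/mol for the barrier in electronic energy above the separated molecules at ωB97M-V/def2-TZVP//B3LYP-D3(BJ)/def2-SVP in the gas phase was 20.3 kcal/mol too high.

That is the bare electronic picture. Zero-point energy is the vibrational energy that a molecule keeps even at its lowest level. With that term I write a barrier in electronic energy with zero-point energy above the separated molecules at ωB97M-V/def2-TZVP//B3LYP-D3(BJ)/def2-SVP in the gas phase that comes to 13.6 kcal/mol. Enthalpy is next, and I note a barrier in enthalpy above the separated molecules at ωB97M-V/def2-TZVP//B3LYP-D3(BJ)/def2-SVP in the gas phase that comes to 12.7 kcal/mol. Then I step to a barrier in free energy (harmonic, 1 atm) above the separated molecules at ωB97M-V/def2-TZVP//B3LYP-D3(BJ)/def2-SVP in the gas phase that comes to 25.3 kcal/mol. Treating the low modes differently, I have a barrier in free energy (low modes after Grimme, 1 atm) above the separated molecules at ωB97M-V/def2-TZVP//B3LYP-D3(BJ)/def2-SVP in the gas phase that comes to 25.6 kcal/mol. The standard state is my last switch, and it brings a barrier in free energy (harmonic, 1 M) above the separated molecules at ωB97M-V/def2-TZVP//B3LYP-D3(BJ)/def2-SVP in the gas phase that comes to 23.4 kcal/mol. With both changes I arrive at a barrier in free energy (low modes after Grimme, 1 M) above the separated molecules at ωB97M-V/def2-TZVP//B3LYP-D3(BJ)/def2-SVP in the gas phase that comes to 23.7 kcal/mol.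

From where do I count? Turning to the other zero, I write a barrier in electronic energy above the complex of the two partners at ωB97M-V/def2-TZVP//B3LYP-D3(BJ)/def2-SVP in the gas phase that comes to 17.7 kcal/mol. The same zero also carries a barrier in free energy (harmonic, 1 M) above the complex of the two partners at ωB97M-V/def2-TZVP//B3LYP-D3(BJ)/def2-SVP in the gas phase that comes to 20.2 kcal/mol.

Where does the step lead? It leads to the ring of `C[C@H]1OC(=O)[C@@H]1F`.

The path ends with a reaction energy in electronic energy between the minima at the two ends of the path at ωB97M-V/def2-TZVP//B3LYP-D3(BJ)/def2-SVP in the gas phase that comes to -39.0 kcal/mol. I also note a reaction energy in electronic energy between the minima at the two ends of the path at B3LYP-D3(BJ)/def2-SVP in the gas phase that comes to -35.9 kcal/mol. I close with a reaction energy in electronic energy between the separate, relaxed molecules of the two sides at ωB97M-V/def2-TZVP//B3LYP-D3(BJ)/def2-SVP in the gas phase that comes to -45.0 kcal/mol. The blind forecast of -27.0 kcal/mol for the reaction energy in electronic energy between the separate, relaxed molecules of the two sides at ωB97M-V/def2-TZVP//B3LYP-D3(BJ)/def2-SVP in the gas phase was 18.0 kcal/mol too high.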